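What happens along the path when this nitrile ylide meets this alkyne, and how high is the barrier?

Let us begin at the reactant end, with the two partners exactly as they are drawn. Written with labels on the reacting atoms, the step is `C[C:5]#[N+:3][CH2-:2].c1ccc([C:4]#[CH:1])nc1>>C[C:5]1=[N:3][CH2:2][C:4](c2ccccn2)=[CH:1]1`.

On the left, the first molecule is a short chain. A methyl group stands on C5, C5 is joined to N3 by a triple bond, and N3 is joined to C2, a methylene end. N3 carries a formal positive charge and C2 a formal negative charge. The second molecule is a pyridine ring with an alkyne on the ring carbon next to the nitrogen. C4 is the alkyne carbon bonded to that ring, and C1 is the terminal alkyne carbon, which carries a hydrogen. On the right, the methyl group is still on C5, the pyridine ring is still on C4, and neither formal charge is left.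

The step drawn here, read from left to right, is a 1,3-dipolar cycloaddition of a nitrile ylide to an alkyne.

Read the two sides against each other and the new connections appear. Two bonds form: C5-C1 and C2-C4. These join the two molecules at two places, so a ring closes. The product holds a five-membered ring. Its atoms are C5, N3, C2, C4 and C1. In the drawing, one double bond of that ring joins N3 to C5, and the other joins C1 to C4.

Two conventions come in now, and they hold for everything that comes next. Unless the sentence names something else, read every energy as electronic energy at B3LYP-D3(BJ)/def2-SVP in the gas phase and every barrier as measured from the complex of the two partners. By bond order is meant the Wiberg bond order in the IAO basis, by charge the IAO charge.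

The atoms to look at are C5 and C1, and C2 and C4. In the calculation, the point at 3% of the stretch of the path in which the bonds change has an electronic energy at B3LYP-D3(BJ)/def2-SVP in the gas phase of 6.2 kcal/mol above the complex of the two partners, with 2.65 Å for C5-C1 (bond order 0.08), 2.93 Å for C2-C4 (0.05).

Where on the path does the transition state lie? The transition state comes at 28% of the stretch of the path in which the bonds change.

How high does it stand? The calculation gives a barrier of 8.5 kcal/mol in electronic energy above the complex of the two partners at B3LYP-D3(BJ)/def2-SVP in the gas phase. Beside it stands a barrier of 10.2 kcal/mol in electronic energy above the complex of the two partners at ωB97M-V/def2-TZVP//B3LYP-D3(BJ)/def2-SVP in the gas phase.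

Does that place count as early or late? Early or late is judged here by the bond orders: on average the two forming bonds have come 17% of their way at the transition state (early under 40%, late over 60%), which makes it early; the place on the way, in per cent of the stretch, is a second measure.

The path runs in one stage.

The bonds to look at now are C5-C1 and C2-C4, the two that close the ring. For these two, the point at 100% of the stretch of the path in which the bonds change has an electronic energy at B3LYP-D3(BJ)/def2-SVP in the gas phase of 69.9 kcal/mol below the complex of the two partners, with 1.57 Å for C5-C1 (bond order 1.04), 1.59 Å for C2-C4 (0.96).

The path goes on beyond the point at 100% of that stretch: the energy there is still 21.7 kcal/mol above the minimum at the product end of the path. The step has a reaction energy that comes to -91.6 kcal/mol in electronic energy between the minima at the two ends of the path at B3LYP-D3(BJ)/def2-SVP in the gas phase.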